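`C[C:8]1=[C:4](c2ncco2)[N:6](C)[C:1](=[O:9])[C:5]1=O`

The reactant is built on a five-membered ring that holds one nitrogen and four carbons. C1 carries the carbonyl oxygen O9 and is bonded to N6 and to C5, itself a ketone carbon. N6 bears a methyl group and is also bonded to C4, which carries the oxazolyl group. C4 is doubly bonded to C8, and C8 bears a methyl group and closes the ring to C5. The step is drawn as `C[C:8]1=[C:4](c2ncco2)[N:6](C)[C:1](=[O:9])[C:5]1=O>>C[C:8](/[C:4](c1ncco1)=[N:6]/C)=[C:5]=O.[C-:1]#[O+:9]`. As drawn, from left to right, this step is a loss of carbon monoxide from a pyrrole-2,3-dione to an imidoylketene. As drawn, N6-C1 and C1-C5 break, and C1 leaves with O9. N6-C4 rises to a double bond, C5-C8 rises to a double bond, and C8-C4 drops to a single bond.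

The forecaster reasoned that the bond between the two adjacent carbonyl carbons should be weak. The forecaster thought that the methyl and oxazolyl groups would stabilise the forming ketene and imine and should lower the barrier somewhat. It expected both bonds to C1 to lengthen considerably before the strong triple bond of carbon monoxide was felt. For the energy of the whole step, the forecaster reasoned that the two lost bonds would be offset by that triple bond, the ketene and the opening of the ring. It expected the loss of the amide conjugation to leave the products above the reactant.

Throughout, energies are given in electronic energy at ωB97M-V/def2-TZVP//B3LYP-D3(BJ)/def2-SVP in the gas phase, unless something else is named, and a barrier is counted from the reactant at its lowest located minimum. The calculation finds a barrier of 49.1 kcal/mol in electronic energy above the reactant at its lowest located minimum at ωB97M-V/def2-TZVP//B3LYP-D3(BJ)/def2-SVP in the gas phase. On the height of this climb, the blind forecast of 33.0 kcal/mol for the barrier in electronic energy above the reactant at its lowest located minimum at ωB97M-V/def2-TZVP//B3LYP-D3(BJ)/def2-SVP in the gas phase was 16.1 kcal/mol too low.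

Zero-point energy comes next and yields a barrier of 45.7 kcal/mol in electronic energy with zero-point energy above the reactant at its lowest located minimum at ωB97M-V/def2-TZVP//B3LYP-D3(BJ)/def2-SVP in the gas phase. Enthalpy then gives a barrier of 46.4 kcal/mol in enthalpy above the reactant at its lowest located minimum at ωB97M-V/def2-TZVP//B3LYP-D3(BJ)/def2-SVP in the gas phase. The free energy of activation is the difference in Gibbs free energy between the saddle point and the reactant, the quantity that enters a rate constant through transition state theory. The harmonic treatment of all modes yields a barrier of 44.4 kcal/mol in free energy (harmonic, 1 atm) above the reactant at its lowest located minimum at ωB97M-V/def2-TZVP//B3LYP-D3(BJ)/def2-SVP in the gas phase. The molar standard state brings a barrier of 44.4 kcal/mol in free energy (harmonic, 1 M) above the reactant at its lowest located minimum at ωB97M-V/def2-TZVP//B3LYP-D3(BJ)/def2-SVP in the gas phase. Treating the low modes after Grimme gives a barrier of 44.8 kcal/mol in free energy (low modes after Grimme, 1 atm) above the reactant at its lowest located minimum at ωB97M-V/def2-TZVP//B3LYP-D3(BJ)/def2-SVP in the gas phase. With the molar standard state, this treatment yields a barrier of 44.8 kcal/mol in free energy (low modes after Grimme, 1 M) above the reactant at its lowest located minimum at ωB97M-V/def2-TZVP//B3LYP-D3(BJ)/def2-SVP in the gas phase.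

The step has a reaction energy in electronic energy between the minima at the two ends of the path at ωB97M-V/def2-TZVP//B3LYP-D3(BJ)/def2-SVP in the gas phase that comes to 34.2 kcal/mol. The same path has a reaction energy in electronic energy between the minima at the two ends of the path at B3LYP-D3(BJ)/def2-SVP in the gas phase that comes to 44.5 kcal/mol. The products show a reaction energy in electronic energy between the separate, relaxed molecules of the two sides at ωB97M-V/def2-TZVP//B3LYP-D3(BJ)/def2-SVP in the gas phase that comes to 33.0 kcal/mol. The blind forecast of 7.0 kcal/mol for the reaction energy in electronic energy between the separate, relaxed molecules of the two sides at ωB97M-V/def2-TZVP//B3LYP-D3(BJ)/def2-SVP in the gas phase was 26.0 kcal/mol too low.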